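`CCOC(=O)[C:1]1=[CH:7][S:6][C:3](C)(C)[CH:5]=[CH:9]1`

The forecaster thought first of the ring, a six-membered sulfur heterocycle with one saturated carbon at C3. Let us get the step onto the board, then, with every reacting atom labelled: `CCOC(=O)[C:1]1=[CH:7][S:6][C:3](C)(C)[CH:5]=[CH:9]1>>CCOC(=O)/[C:1]([CH:7]=[S:6])=[CH:9]/[CH:5]=[C:3](C)C`.

As drawn, from left to right, this step is a six-electron ring opening of a 2H-thiopyran, in which the bond from sulfur to the saturated ring carbon breaks, to an open-chain thiocarbonyl compound with a cis middle double bond.

Let us walk round the ring on the left. We start at C1, which bears the ester group and is double-bonded to C7. C7 is joined to S6, S6 to C3, C3 to C5, C5 by a double bond to C9, and C9 back to C1, so six atoms close the ring. C3 carries the two methyl groups and has no hydrogen. Now the right-hand side. S6-C3 breaks, and the ring opens to a chain. Reading the drawn bonds, we see that S6-C7, C3-C5 and C9-C1 each rise to a double bond, while C5-C9 and C1-C7 each drop to a single bond. The ester group stays on C1, and C7 ends as the carbon of the thiocarbonyl.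

With those structures in hand, we can follow the forecaster's reasoning while the board still holds no number. The forecaster reasoned that a carbon-sulfur double bond was a poor pi bond beside a carbon-carbon double bond. It concluded that the open chain should lie above the closed ring. The forecaster argued that the two methyl groups on C3 would stabilize the partly positive and radical-like character building there. It reasoned that this should lower the barrier beside an unsubstituted ring, and it reasoned that the uphill product should keep the barrier up. The forecaster inferred that a step running uphill should have its transition state toward the product, so it expected a late transition state. It expected S6-C3 to be well stretched there, since a carbon-sulfur single bond would already be long. From there the forecaster inferred one figure for that distance and one for the barrier.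

Now we turn to the calculation, and we take the geometry first. The saddle point on this path carries a single imaginary frequency of 193i cm-1. Along the breaking bond the calculation has S6-C3 at 1.87 Å at the reactant end of the path and S6-C3 at 2.75 Å at the transition state. The forecast of 2.45 Å for S6-C3 proved 0.30 Å too short.

Next we ask how far each bond has come. Charges are IAO charges and bond orders are Wiberg bond orders in the IAO basis, at B3LYP-D3(BJ)/def2-SVP. The breaking bond comes to an S6-C3 bond order of 0.22 at the transition state. Along the chain we write an S6-C7 bond order of 1.64, a C3-C5 bond order of 1.49 and a C9-C1 bond order of 1.40. For the remaining pair we write a C5-C9 bond order of 1.36 and a C1-C7 bond order of 1.27. S6-C3 stands at 80% of its change in bond order. As for where the saddle point stands along the path, the blind forecast that the transition state would be late holds: the transition state is late.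

That leaves the energies, and we need a convention for them. Unless the sentence names something else, read every energy as free energy (harmonic, 1 atm) at ωB97M-V/def2-TZVP on geometries from B3LYP-D3(BJ)/def2-SVP in the gas phase and every barrier as measured from the reactant at its lowest located minimum. For the step as a whole, the calculation gives a 17.8 kcal/mol reaction energy between the reactant and the product, each at its lowest located minimum, in free energy (harmonic, 1 atm) at ωB97M-V/def2-TZVP//B3LYP-D3(BJ)/def2-SVP in the gas phase.

Next we wrap the molecule in a continuum and look at the climb. At B3LYP-D3(BJ)/def2-SVP, in electronic energy, a conductor-like polarizable continuum model of toluene in place of the gas phase moves the barrier, counted from the reactant at its lowest located minimum, by 0.3 kcal/mol: the two values count as about the same. We change the continuum for a second medium. At B3LYP-D3(BJ)/def2-SVP, in electronic energy, a conductor-like polarizable continuum model of acetonitrile in place of the gas phase moves the barrier, counted from the reactant at its lowest located minimum, by 0.8 kcal/mol: the two values count as about the same.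

Last comes the height of the climb itself, taken with several methods on one set of geometries. On the geometries optimised at B3LYP-D3(BJ)/def2-SVP, the saddle point's and those of the minima on both sides, the barrier in free energy (harmonic, 1 atm) above the reactant at its lowest located minimum in the gas phase comes to 21.6 kcal/mol at B3LYP-D3(BJ)/def2-SVP, 22.2 kcal/mol at B3LYP-D3(BJ)/def2-TZVP, 27.2 kcal/mol at M06-2X/6-311+G(d,p), 27.0 kcal/mol at ωB97X-D/def2-SVP and 29.3 kcal/mol at ωB97M-V/def2-TZVP. The blind forecast of 28.0 kcal/mol for the barrier in free energy (harmonic, 1 atm) above the reactant at its lowest located minimum at ωB97M-V/def2-TZVP//B3LYP-D3(BJ)/def2-SVP in the gas phase proved 1.3 kcal/mol too low, which counts as a hit.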